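`Fc1ccccc1[C:2]#[N+:6][S-:7].CC(C)(C)[C:3]#[CH:4]`

On the left side of the step, a phenyl ring with fluorine on the position next to its point of attachment is bonded to C2 of `Fc1ccccc1[C:2]#[N+:6][S-:7]`, while a tert-butyl group is bonded to C3 and a hydrogen to C4 of `CC(C)(C)[C:3]#[CH:4]`. The right side is `CC(C)(C)[c:3]1[s:7][n:6][c:2](-c2ccccc2F)[cH:4]1`. As drawn, from left to right, this step is a 1,3-dipolar cycloaddition of a nitrile sulfide to an alkyne. In the nitrile sulfide, C2 is joined to N6 by a triple bond and N6 is joined to S7; N6 carries a formal positive charge and S7 a formal negative charge. The partner is a terminal alkyne, with a triple bond between C3 and C4. The product is an isothiazole, a neutral five-membered ring made up of S7, N6, C2, C4 and C3. Two bonds are new on the product side: C2-C4 forms between the nitrile sulfide carbon and the alkyne carbon that bears hydrogen, and S7-C3 forms between sulfur and the alkyne carbon that bears the tert-butyl group. No pair of bonded atoms comes apart as drawn. The triple bonds of the two reactants are absent from the product, where C2-N6 and C4-C3 are drawn as ring bonds. The ring carbon C4 keeps its hydrogen and stands between C2, which bears the fluorinated phenyl ring, and C3, which bears the tert-butyl group. Sulfur, bonded to N6 alone in the reactant, has C3 as its second neighbour in the ring. The geometries come from B3LYP-D3(BJ)/def2-SVP and stay the same at both levels; electronic energies in the gas phase are used throughout; a reaction energy is the difference between the separate, relaxed molecules of the two sides. This step's reaction energy reads -80.7 kcal/mol at M06-2X/def2-TZVP and -87.4 kcal/mol at ωB97M-V/def2-TZVP; the shift is -6.7 kcal/mol. For this class (396 counted steps), the shift has a median of -6.8 kcal/mol, eight of ten from -7.8 kcal/mol to -5.9 kcal/mol; this step, one of those counted, lies inside that span. For a further step in this class, the estimate of the reaction energy at ωB97M-V/def2-TZVP is the value at M06-2X/def2-TZVP less 6.8 kcal/mol; the margin is 1.0 kcal/mol, that span's farthest reach from its median; such a margin covers the move from one level to the other and says nothing of the error left at the second. Worked on this step, -80.7 kcal/mol less 6.8 kcal/mol makes -87.5 kcal/mol; the value computed at ωB97M-V/def2-TZVP is -87.4 kcal/mol; 0.1 kcal/mol apart, inside the margin.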